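The question is how high the barrier of the step `Clc1cc(Cl)c[n:7]c1.C[C:3](=[O:1])[O:8][OH:2]>>Clc1cc(Cl)c[n+:7]([O-:2])c1.C[C:3]([OH:1])=[O:8]` stands, and what that figure depends on.

N7 is the ring nitrogen of `Clc1c[n:7]cc(Cl)c1`. Each ring carbon next to N7 bears hydrogen, and the two chlorine atoms stand on the next carbons along, on either side of the carbon opposite N7. In `C[C:3](=[O:1])[O:8][OH:2]`, O2 carries H2 and is bonded to O8. O8 is bonded to C3, which carries a methyl group and a double bond to O1. The step drawn here, read from left to right, is an oxidation of a pyridine at nitrogen to its N-oxide by a peracid. As drawn, N7-O2 and H2-O1 form, O2-H2 and O2-O8 break, O8-C3 rises to a double bond and C3-O1 drops to a single bond.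

The forecaster reasoned that the attack of N7 on O2 and the shift of H2 would run in one motion, and that this would keep charge separation low. It reasoned that the two chlorines would make N7 a poorer nucleophile than in plain pyridine, so the barrier should stand somewhat above the plain case. The forecaster assumed that the gas phase would give a polar transition state no help from solvent. The forecaster argued that a weak oxygen-oxygen bond would be traded for a strong nitrogen-oxygen bond. It thought the new acid would add a strong oxygen-hydrogen bond. The step should run downhill, but the electron-poor ring should make the product a little less stable than that of plain pyridine.

The setting, unless another is named: electronic energy, ωB97M-V/def2-TZVP//B3LYP-D3(BJ)/def2-SVP, the gas phase, with a barrier measured from the separated molecules. With that convention the calculation gives a barrier that comes to 26.4 kcal/mol above the separated molecules, in electronic energy at ωB97M-V/def2-TZVP//B3LYP-D3(BJ)/def2-SVP in the gas phase. The blind forecast of 18.0 kcal/mol for the barrier in electronic energy above the separated molecules at ωB97M-V/def2-TZVP//B3LYP-D3(BJ)/def2-SVP in the gas phase lies 8.4 kcal/mol under the calculated value.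

That figure is one count among several, and its zero is a choice. The other zero in use yields a barrier that comes to 33.7 kcal/mol above the complex of the two partners, in electronic energy at ωB97M-V/def2-TZVP//B3LYP-D3(BJ)/def2-SVP in the gas phase. Counted from the complex of the two partners the barrier in electronic energy at B3LYP-D3(BJ)/def2-SVP in the gas phase is 12.0 kcal/mol higher than counted from the separated molecules. One caution: in a basis of this size each partner borrows the other's basis functions once the two are close, which lowers the complex and the transition state by a few kcal/mol against the separated molecules (basis-set superposition).

Next comes the method, with the structures held fixed. One set of structures, the saddle point and the minima on both sides as optimised at B3LYP-D3(BJ)/def2-SVP, gives a barrier in electronic energy above the separated molecules in the gas phase of 16.1 kcal/mol at B3LYP-D3(BJ)/def2-SVP, 19.5 kcal/mol at B3LYP/6-31G(d), 29.5 kcal/mol at M06-2X/6-31G(d) and 26.4 kcal/mol at ωB97M-V/def2-TZVP. Each single-point level can also be set against the level of the geometry. Set against B3LYP-D3(BJ)/def2-SVP, B3LYP/6-31G(d)//B3LYP-D3(BJ)/def2-SVP raises the barrier, counted from the separated molecules, by 3.4 kcal/mol; both barriers are in electronic energy in the gas phase. The second comparison runs the same way: set against B3LYP-D3(BJ)/def2-SVP, M06-2X/6-31G(d)//B3LYP-D3(BJ)/def2-SVP raises the barrier, counted from the separated molecules, by 13.4 kcal/mol; both barriers are in electronic energy in the gas phase.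

A continuum around the molecules comes last, with two solvents in two models each. Going from the gas phase to a conductor-like polarizable continuum model of acetonitrile at B3LYP-D3(BJ)/def2-SVP, in electronic energy, lowers the barrier, counted from the separated molecules, by 4.7 kcal/mol, and going from the gas phase to the SMD (solvation model based on density) continuum model of acetonitrile at B3LYP-D3(BJ)/def2-SVP, in electronic energy, lowers the barrier, counted from the separated molecules, by 3.2 kcal/mol. The other solvent comes next. Going from the gas phase to a conductor-like polarizable continuum model of toluene at B3LYP-D3(BJ)/def2-SVP, in electronic energy, lowers the barrier, counted from the separated molecules, by 2.5 kcal/mol, and going from the gas phase to the SMD (solvation model based on density) continuum model of toluene at B3LYP-D3(BJ)/def2-SVP, in electronic energy, lowers the barrier, counted from the separated molecules, by 1.7 kcal/mol.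

What remains is where the step leads. The step ends with a -24.8 kcal/mol reaction energy between the minima at the two ends of the path, in electronic energy at ωB97M-V/def2-TZVP//B3LYP-D3(BJ)/def2-SVP in the gas phase. It also comes out with a -27.0 kcal/mol reaction energy between the minima at the two ends of the path, in electronic energy at B3LYP-D3(BJ)/def2-SVP in the gas phase. The calculation reports a -19.1 kcal/mol reaction energy between the separate, relaxed molecules of the two sides, in electronic energy at ωB97M-V/def2-TZVP//B3LYP-D3(BJ)/def2-SVP in the gas phase. The blind forecast of -42.0 kcal/mol for the reaction energy in electronic energy between the separate, relaxed molecules of the two sides at ωB97M-V/def2-TZVP//B3LYP-D3(BJ)/def2-SVP in the gas phase lies 22.9 kcal/mol under the calculated value.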